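Trust the drawing alone to begin with: `CC(=O)[N-:7]/[N+:5](C)=[N:8]/C(F)(F)F.CS[C:6]#[CH:3]>>CS[C:6]1=[CH:3][N:8](C(F)(F)F)[N:5](C)[N:7]1C(C)=O`. As drawn, from left to right, this step is a 1,3-dipolar cycloaddition of an azimine to an alkyne.

Take the left-hand molecule atom by atom. It is a chain of three nitrogens. N7, at one end, carries the acetyl group and the formal negative charge. N5, in the middle, carries a methyl group and the formal positive charge, and it is bonded to both N7 and N8. N8, at the other end, carries the trifluoromethyl group and is drawn double to N5. The right-hand molecule is a terminal alkyne. C3 holds a hydrogen, and C6 holds the methylthio group, with the sulfur directly on the triple bond.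

The product shows which atoms meet. N8 is bonded to C3, and N7 is bonded to C6, so two bonds form: N8-C3 and N7-C6. The product holds a five-membered ring. Its members are N7, N5, N8, C3 and C6. The acetyl group on N7 and the methylthio group on C6 now stand on neighbouring ring atoms, and so do the trifluoromethyl group on N8 and the hydrogen on C3. N8-N5 drops to a single bond. The triple bond C3-C6 is drawn double in the product. The formal charges on N7 and N5 are gone from the drawing.

Energies and distances have to come from the calculation. Barriers are counted from the complex of the two partners; unless something else is named they are given in electronic energy, in the gas phase, at B3LYP-D3(BJ)/def2-SVP. The bond orders are of Wiberg's kind, in the IAO basis and the charges are IAO charges.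

What separates N8 from C3, and N7 from C6, on the way up? At 26% of the stretch of the path in which the bonds change the electronic energy at B3LYP-D3(BJ)/def2-SVP in the gas phase is 13.3 kcal/mol above the complex of the two partners, with N8-C3 at 2.26 Å (bond order 0.18), N7-C6 at 2.51 Å (0.12).

Where along the making of N8-C3 and N7-C6 does the transition state lie? The transition state comes at 43% of the stretch of the path in which the bonds change. Judged by how far the bond changes have come, the transition state is early.

How high is the barrier on the way to N8-C3 and N7-C6? The calculation gives a barrier of 15.6 kcal/mol in electronic energy above the complex of the two partners at B3LYP-D3(BJ)/def2-SVP in the gas phase. A sceptic wants a second figure beside it, and here it is: a barrier of 19.6 kcal/mol in electronic energy above the complex of the two partners at ωB97M-V/def2-TZVP//B3LYP-D3(BJ)/def2-SVP in the gas phase. The path has a single stage.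

And on the other side of the transition state, what separates N8 from C3 and N7 from C6? At 77% of the stretch of the path in which the bonds change the electronic energy at B3LYP-D3(BJ)/def2-SVP in the gas phase is 4.8 kcal/mol below the complex of the two partners, with N8-C3 at 1.59 Å (bond order 0.89), N7-C6 at 1.92 Å (0.67). The point at 77% of that stretch is not the path's end: its energy stands 48.4 kcal/mol above the minimum at the product end of the path. The step has a -53.2 kcal/mol reaction energy in electronic energy between the minima at the two ends of the path at B3LYP-D3(BJ)/def2-SVP in the gas phase.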